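What could the forecaster see, and what not? It saw two drawn structures. One was the reactant `C[CH:6]=[C:1]=[C:5]=[C:3]=[NH:8]`. The other was the product `C[CH2:6][C:1]#[C:5][C:3]#[N:8]`. It also saw the list of bonds that change and the method that was to be used. It saw no energy, no length and no geometry.

What do the drawings themselves say? H8 is bonded to N8 in the reactant and to C6 in the product. N8-H8 breaks and C6-H8 forms. Between the two termini stand C1, C5 and C3, so the reacting atoms make a ring of six. In the reactant the chain from C6 to N8 is drawn with four double bonds in a row. In the product C1-C5 and C3-N8 are drawn as triple bonds, with C6-C1 and C5-C3 drawn as single bonds.

How high did the forecaster think the barrier would be? The forecaster reasoned that the three inner carbons are linear centres, so that the hydrogen would sit at a distance from C6 in the reactant. It reasoned that the chain would have to bend at C1, C5 and C3 to bring the termini within reach, and that this bending should be costly because it would spoil the in-plane pi overlap. The forecaster thought that the partial breaking of the bond from nitrogen to hydrogen would add to that cost. It expected a barrier above that of hydrogen shifts in flexible chains. It also expected a barrier below that of three-centre shifts, since a ring of six should be easier on the angles.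

Where did it place the transition state? The forecaster judged the product to be the more stable side, which should pull the saddle point toward the reactant. It argued that the bending and rehybridisation would weigh against that pull, so that the hydrogen should stand roughly between its two partners. It therefore expected a central transition state, with N8-H8 stretched and with C6-H8 expected to be the longer of the two.

What does the geometry look like? The calculation gives N8-H8 at 1.03 Å in the reactant as the data set optimised it and C6-H8 at 1.10 Å in the product as the data set optimised it. At the saddle point it gives lengths of 1.35 Å for N8-H8 and 1.69 Å for C6-H8 at the transition state, and the vibrational analysis there has a single imaginary frequency of 1471i cm-1.

How far has each bond changed there? A word on the quantities: the charges are IAO charges and the bond orders are of Wiberg's kind, in the IAO basis, at B3LYP-D3(BJ)/def2-SVP on the data set's geometries. On the two bonds to H8: N8-H8 has made 49% of its change in bond order at the transition state, and C6-H8 has made 34% of its change in bond order. On average the two forming and breaking bonds stand at 42% of their change in bond order. Along the chain the calculation finds a C6-C1 bond order of 1.51, a C1-C5 bond order of 2.13 and a C5-C3 bond order of 1.45. The bond at the nitrogen terminus shows a C3-N8 bond order of 2.33.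

What are the energies? On the convention: what follows is electronic energy at B97-D3/def2-mSVP in the gas phase wherever nothing else is named, with each barrier counted from the reactant as the data set optimised it. The energies at B97-D3/def2-mSVP are those of the data set of Grambow, Pattanaik and Green; the set checked that the motion of the imaginary mode fits the bonds that change and reports no path followed down from the saddle point; bond orders, charges and any energy named at B3LYP-D3(BJ)/def2-SVP are ours, on the data set's geometries. The data set lists this step in the opposite direction: the side told here as the reactant is the one that it lists as the product, and the barrier told here is counted from the data set's own energies of the saddle point and of that side. The calculation gives a 65.1 kcal/mol barrier in electronic energy at B97-D3/def2-mSVP in the gas phase (above the reactant as the data set optimised it). Between the two sides it gives a -21.6 kcal/mol reaction energy in electronic energy at B97-D3/def2-mSVP in the gas phase (between the two sides as the data set optimised them). For the way back it gives a reverse barrier in electronic energy at B97-D3/def2-mSVP in the gas phase (above the product as the data set optimised it) that comes to 86.8 kcal/mol.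

What became of each item? On the barrier: the blind forecast of 42.0 kcal/mol for the barrier in electronic energy at B97-D3/def2-mSVP in the gas phase (above the reactant as the data set optimised it) came out 23.1 kcal/mol too low. On the character of the saddle point: the blind forecast that the transition state would be central holds: the saddle point is central. On the breaking bond: the blind forecast of 1.32 Å for N8-H8 at the transition state came out 0.03 Å too short, which counts as a hit. On the forming bond: the forecast of 1.48 Å for C6-H8 came out 0.21 Å too short.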